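The question is which bonds have to be made and broken between the labelled atoms of `C[C:6](=[O:9])[CH:4]=[C:5]=[O:7].CCO[C:10]#[CH:3]>>CCO[c:10]1[o:9][c:6](C)[cH:4][c:5](=[O:7])[cH:3]1`, and what barrier the step has. As drawn, from left to right, this step is a [4+2] cycloaddition of an alpha-oxoketene with an alkyne to a 4H-pyran-4-one. Two bonds have to be made, O9-C10 and C5-C3, and no bond has to be broken. The oxoketene `C[C:6](=[O:9])[CH:4]=[C:5]=[O:7]` carries a methyl group and the oxygen O9 on C6, a hydrogen on C4, and the oxygen O7 on C5. C6 is double-bonded to O9, C4 is double-bonded to C5, and C5 is double-bonded to O7, so O9, C6, C4 and C5 form an open chain with O9 and C5 as its two ends. The alkyne `[CH:3]#[C:10]OCC` has an ethoxy group on C10 and a hydrogen on C3, with a triple bond between these two carbons. O9, the oxygen end of the chain, bonds to the ethoxy-bearing carbon C10, and C5, the ketene carbon, bonds to the hydrogen-bearing carbon C3. O9-C6 drops to a single bond, C4-C5 drops to a single bond, and C6-C4 rises to a double bond. C10-C3 passes from the triple bond of the alkyne to a double bond in the ring. The new ring has six members, closed by O9-C10 and C5-C3, with O9 as its one ring oxygen between the ethoxy-bearing C10 and the methyl-bearing C6, and with O7 outside it as the carbonyl oxygen on C5. All atoms of both molecules stand in the product. Gas phase, electronic energies, barriers from the separated molecules; the geometries come from B3LYP-D3(BJ)/def2-SVP. At B3LYP/def2-SVP this step's barrier is 8.3 kcal/mol, at B3LYP-D3(BJ)/def2-SVP 2.4 kcal/mol: a move by -5.9 kcal/mol. That move has a median of -6.0 kcal/mol in its class (127 steps computed alike) and runs from -6.9 kcal/mol to -5.2 kcal/mol in eight of ten: this step lies inside that span. For a next step of this class computed alike: add the class's median to the barrier at B3LYP/def2-SVP and allow for 0.9 kcal/mol: in eight of ten or more of these steps the sum lay that near the barrier at B3LYP-D3(BJ)/def2-SVP. For this step the sum is 2.3 kcal/mol and the barrier at B3LYP-D3(BJ)/def2-SVP 2.4 kcal/mol: 0.1 kcal/mol apart, within the allowance; with nothing added the two barriers lie 5.9 kcal/mol apart; this step is one of the 127 steps counted.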